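How close can someone come to the barrier and the transition state of this reaction from the structures alone?

Let us begin with what the forecaster could see, and what it could not. No number of the calculation reached it. What it had were the structures, `C1CC1[N+:5](=[CH2:9])[O-:3].CCCC[C:2]#[CH:4]>>CCCC[C:2]1=[CH:4][CH2:9][N:5](C2CC2)[O:3]1`, along with the bonds that change, the level, the medium and what was asked. As drawn, from left to right, this step is a 1,3-dipolar cycloaddition of a nitrone to an alkyne. Partner A is `[CH2:9]=[N+:5]([O-:3])C1CC1`, which bears O3, N5 and C9, and partner B is `[CH:4]#[C:2]CCCC`, which bears C2 and C4.

Those drawings can be read before anyone computes anything. In partner A, N5 bears the formal positive charge and a cyclopropyl ring. It is double-bonded to the methylene carbon C9 and single-bonded to O3, which bears the formal negative charge, so O3, N5 and C9 lie in a chain. In partner B, C2 and C4 are joined by the triple bond; C4 is the terminal carbon with its hydrogen, and C2 bears the butyl chain. In the product C9 is tied to C4 and O3 is tied to C2, so two bonds form, C9-C4 and O3-C2. The ring closed this way holds five atoms: O3, N5, C9, C4 and C2. As drawn, C9-N5 drops to a single bond and C4-C2 drops to a double bond.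

The forecaster's reasoning ran in two parts. The forecaster reasoned that alkynes would react less readily than alkenes with a nitrone because of their stiffer and more compact pi system. It reasoned that bringing two molecules together would add a further cost in free energy through lost translational and rotational freedom. The forecaster concluded that these two contributions should give one estimate for the free-energy barrier. The forecaster expected an early transition state that would still resemble the separated reactants. It expected long forming bonds at that point. The forecaster reasoned that C9-C4 would have the stronger orbital overlap since neither C9 nor C4 carried a substituent. It expected O3-C2 to be somewhat longer than C9-C4.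

Let us open the calculation and take the questions in turn. At the saddle point the reacting atoms form a ring of five atoms, and the calculation finds there a single imaginary frequency of 417i cm-1. Along the path the bonds change in one stage.

Look at the carbon-carbon contact. The optimised structure has C9-C4 at 2.13 Å at the transition state, and the finished bond has C9-C4 at 1.51 Å at the product end of the path. The blind forecast of 2.20 Å for C9-C4 at the transition state turned out 0.07 Å too long, which counts as a hit.

The oxygen-carbon contact comes next. Here the computed geometry has O3-C2 at 2.20 Å, and the finished bond has O3-C2 at 1.37 Å at the product end of the path. The blind forecast of 2.32 Å for O3-C2 at the transition state turned out 0.12 Å too long, which counts as a hit.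

Now the motion at the saddle point. C9-C4 makes up 70% of the stretching of the two forming bonds in the imaginary mode, and O3-C2 makes up 30% of the stretching of the two forming bonds in the imaginary mode.

Lengths are one measure of a bond, and there is a second. By bond order is meant the Wiberg bond order in the IAO basis, by charge the IAO charge, at B3LYP-D3(BJ)/def2-SVP. The new bonds stand at a bond order of 0.37 for C9-C4 at the transition state and a bond order of 0.27 for O3-C2. The other bonds of the ring stand at a bond order of 1.38 for C9-N5, a bond order of 2.49 for C4-C2 and a bond order of 1.23 for N5-O3. C9-C4 stands at 37% of its change in bond order, and O3-C2 stands at 26% of its change in bond order. The two forming bonds have made 32% of their change in bond order on average. As to where the saddle point lies along the path, the blind forecast that the transition state would be early holds: the saddle point is early.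

Turn then to the frontier orbitals. Partner A has the HOMO of partner A at -6.1 eV at B3LYP-D3(BJ)/def2-SVP and the LUMO of partner A at -0.7 eV at B3LYP-D3(BJ)/def2-SVP. Partner B has the HOMO of partner B at -7.3 eV at B3LYP-D3(BJ)/def2-SVP and the LUMO of partner B at 1.0 eV at B3LYP-D3(BJ)/def2-SVP. The gap from the HOMO of partner B to the LUMO of partner A at B3LYP-D3(BJ)/def2-SVP, 6.5 eV, is smaller than the gap from the HOMO of partner A to the LUMO of partner B at B3LYP-D3(BJ)/def2-SVP, 7.1 eV.

Energies come at the end, and they need a convention. Unless something else is named, an energy here is a free energy (low modes after Grimme, 1 atm) at ωB97M-V/def2-TZVP on geometries from B3LYP-D3(BJ)/def2-SVP in the gas phase and a barrier is counted from the separated molecules. Each partner pays a distortion cost on its way to the saddle point. The electronic distortion energy of partner A at B3LYP-D3(BJ)/def2-SVP in the gas phase, 12.3 kcal/mol, is larger than that of partner B, 9.7 kcal/mol. Facing that cost stands an electronic interaction energy of -13.2 kcal/mol between the two distorted partners at the transition state at B3LYP-D3(BJ)/def2-SVP in the gas phase. For the step from end to end, the calculation gives a reaction energy that comes to -35.3 kcal/mol between the separate, relaxed molecules of the two sides, in free energy (low modes after Grimme, 1 atm) at ωB97M-V/def2-TZVP//B3LYP-D3(BJ)/def2-SVP in the gas phase.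

The climb to the saddle point has two figures. One is a barrier that comes to 8.7 kcal/mol above the separated molecules, in electronic energy at B3LYP-D3(BJ)/def2-SVP in the gas phase. The other, the one your question began with, is a barrier that comes to 27.6 kcal/mol above the separated molecules, in free energy (low modes after Grimme, 1 atm) at ωB97M-V/def2-TZVP//B3LYP-D3(BJ)/def2-SVP in the gas phase. The blind forecast of 27.0 kcal/mol for the barrier in free energy (low modes after Grimme, 1 atm) above the separated molecules at ωB97M-V/def2-TZVP//B3LYP-D3(BJ)/def2-SVP in the gas phase turned out 0.6 kcal/mol too low, which counts as a hit.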